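Start with the drawing and look at what sits on the reacting atoms: `C[N:7]=[N+:6]=[N-:4].CCOC[C:5]#[CH:1]>>CCOC[c:5]1[n:4][n:6][n:7](C)[cH:1]1`. In `C[N:7]=[N+:6]=[N-:4]`, N7 carries the methyl group, N6 stands in the middle of the chain and N4 is the bare end. In `CCOC[C:5]#[CH:1]`, C1 carries hydrogen alone and C5 carries the ethoxymethyl group. Which bonds must form? You can read them off the labels: N7-C1 and N4-C5 both form. The product, `CCOCc1cn(C)nn1`, holds a ring of five atoms. As drawn, from left to right, this step is a 1,3-dipolar cycloaddition of an azide to an alkyne.

How high should the climb be? The forecaster reasoned that neither partner carries a strongly donating or accepting group. The forecaster judged that the ethoxymethyl group would neither activate the triple bond nor conjugate with it. It concluded that such a pairing should be sluggish. The forecaster assumed that the arrangement of the groups would add no penalty to the barrier. And the energy of the whole step? The forecaster reasoned that one pi bond of each partner would be traded for two new sigma bonds and a new ring, and that the step should be exothermic.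

Now you need a convention: the level is ωB97M-V/def2-TZVP//B3LYP-D3(BJ)/def2-SVP in the gas phase, the energies are given in electronic energy and a barrier is counted from the separated molecules, unless something else is named. The calculation gives a 19.5 kcal/mol barrier in electronic energy above the separated molecules at ωB97M-V/def2-TZVP//B3LYP-D3(BJ)/def2-SVP in the gas phase. On the height of the climb, the blind forecast of 25.0 kcal/mol for the barrier in electronic energy above the separated molecules at ωB97M-V/def2-TZVP//B3LYP-D3(BJ)/def2-SVP in the gas phase lies 5.5 kcal/mol over the calculated value.

Where else can you start the count? Start at the complex that the two partners form, and you read a 22.0 kcal/mol barrier in electronic energy above the complex of the two partners at ωB97M-V/def2-TZVP//B3LYP-D3(BJ)/def2-SVP in the gas phase. How far apart do those two zeros lie where the geometries were optimised? Counted from the complex of the two partners the barrier in electronic energy at B3LYP-D3(BJ)/def2-SVP in the gas phase is 4.3 kcal/mol higher than counted from the separated molecules. The depth of the complex is no sharp number here: in a double-zeta basis close partners borrow each other's basis functions, and that lowers both the complex and the transition state by a few kcal/mol against the separated molecules.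

Now keep the geometries as they are and change only the level of theory. Side by side, the barrier in electronic energy above the separated molecules in the gas phase, always with the saddle point and the minima on both sides as optimised at B3LYP-D3(BJ)/def2-SVP, comes to 13.7 kcal/mol at B3LYP-D3(BJ)/def2-SVP, 18.0 kcal/mol at B3LYP/6-31G(d), 17.3 kcal/mol at M06-2X/6-31G(d), 21.8 kcal/mol at M06-2X/def2-TZVP and 19.5 kcal/mol at ωB97M-V/def2-TZVP. Take the shifts one at a time. For the first, set against B3LYP-D3(BJ)/def2-SVP, B3LYP/6-31G(d)//B3LYP-D3(BJ)/def2-SVP raises the barrier, counted from the separated molecules, by 4.3 kcal/mol; both barriers are in electronic energy in the gas phase. Then, set against B3LYP-D3(BJ)/def2-SVP, M06-2X/6-31G(d)//B3LYP-D3(BJ)/def2-SVP raises the barrier, counted from the separated molecules, by 3.6 kcal/mol; both barriers are in electronic energy in the gas phase. And for the third, set against B3LYP-D3(BJ)/def2-SVP, M06-2X/def2-TZVP//B3LYP-D3(BJ)/def2-SVP raises the barrier, counted from the separated molecules, by 8.1 kcal/mol; both barriers are in electronic energy in the gas phase.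

Where does the step lead? The path spans a -73.5 kcal/mol reaction energy in electronic energy between the minima at the two ends of the path at ωB97M-V/def2-TZVP//B3LYP-D3(BJ)/def2-SVP in the gas phase. The same ends show a -71.9 kcal/mol reaction energy in electronic energy between the minima at the two ends of the path at B3LYP-D3(BJ)/def2-SVP in the gas phase. The two sides come to a -76.7 kcal/mol reaction energy in electronic energy between the separate, relaxed molecules of the two sides at ωB97M-V/def2-TZVP//B3LYP-D3(BJ)/def2-SVP in the gas phase. The blind forecast of -63.0 kcal/mol for the reaction energy in electronic energy between the separate, relaxed molecules of the two sides at ωB97M-V/def2-TZVP//B3LYP-D3(BJ)/def2-SVP in the gas phase lies 13.7 kcal/mol over the calculated value.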